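`CO[c:1]1[cH:2][cH:7]o[cH:5]1.CO/[CH:6]=[CH:4]/C#N`

Two new bonds have to be made here, C7-C6 and C5-C4, and nothing is cut outright. The furan `CO[c:1]1[cH:2][cH:7]o[cH:5]1` carries a methoxy group on C1 and offers its two carbons next to the ring oxygen, C7 and C5. The alkene `CO/[CH:6]=[CH:4]/C#N` has a methoxy group on C6 and a cyano group on C4. As drawn, C6-C4 drops to a single bond, C7-C2 drops to a single bond and C1-C5 drops to a single bond, while C2-C1 rises to a double bond. What comes out is the oxygen-bridged bicycle `CO[C:1]1=[CH:2][C@@H:7]2O[C@H:5]1[C@H:4](C#N)[C@H:6]2OC`, with the cyano-bearing carbon joined to C5, the carbon beside the methoxy-bearing C1.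

At the saddle point the reacting atoms form a ring of six, and the approach is endo. The saddle point and the minima on both sides were optimised at B3LYP-D3(BJ)/def2-SVP; every other level named below is a single point on those structures.

For somebody planning this cycloaddition the questions are plain ones. How high is the barrier? What does the product give back? And how far does each answer depend on the level that is asked?

A word on bookkeeping: energies are given in electronic energy at B3LYP-D3(BJ)/def2-SVP in the gas phase, unless something else is named, and a barrier is counted from the separated molecules. The geometry's own level yields a 20.1 kcal/mol barrier in electronic energy above the separated molecules at B3LYP-D3(BJ)/def2-SVP in the gas phase. For the return on the product side it has a reaction energy in electronic energy between the separate, relaxed molecules of the two sides at B3LYP-D3(BJ)/def2-SVP in the gas phase that comes to -8.0 kcal/mol.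

Now the same name with the other basis set. Here the calculation finds a 24.4 kcal/mol barrier in electronic energy above the separated molecules at B3LYP-D3(BJ)/def2-TZVP//B3LYP-D3(BJ)/def2-SVP in the gas phase. Set against the starting level, in electronic energy in the gas phase, the change from B3LYP-D3(BJ)/def2-SVP to B3LYP-D3(BJ)/def2-TZVP//B3LYP-D3(BJ)/def2-SVP raises the barrier, counted from the separated molecules, by 4.4 kcal/mol. The product side comes with a reaction energy in electronic energy between the separate, relaxed molecules of the two sides at B3LYP-D3(BJ)/def2-TZVP//B3LYP-D3(BJ)/def2-SVP in the gas phase that comes to -4.4 kcal/mol.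

Next the two levels of the second family, taken in the same order of basis sets. The one with the starting basis set has a 16.7 kcal/mol barrier in electronic energy above the separated molecules at PBE0-D3(BJ)/def2-SVP//B3LYP-D3(BJ)/def2-SVP in the gas phase, and in electronic energy in the gas phase, the change from B3LYP-D3(BJ)/def2-SVP to PBE0-D3(BJ)/def2-SVP//B3LYP-D3(BJ)/def2-SVP lowers the barrier, counted from the separated molecules, by 3.4 kcal/mol. Its answer for the product is a reaction energy in electronic energy between the separate, relaxed molecules of the two sides at PBE0-D3(BJ)/def2-SVP//B3LYP-D3(BJ)/def2-SVP in the gas phase that comes to -16.7 kcal/mol. Its partner shows a 20.1 kcal/mol barrier in electronic energy above the separated molecules at PBE0-D3(BJ)/def2-TZVP//B3LYP-D3(BJ)/def2-SVP in the gas phase, and in electronic energy in the gas phase, the change from B3LYP-D3(BJ)/def2-SVP to PBE0-D3(BJ)/def2-TZVP//B3LYP-D3(BJ)/def2-SVP moves the barrier, counted from the separated molecules, by 0.1 kcal/mol, which counts as about the same. With it goes a reaction energy in electronic energy between the separate, relaxed molecules of the two sides at PBE0-D3(BJ)/def2-TZVP//B3LYP-D3(BJ)/def2-SVP in the gas phase that comes to -14.4 kcal/mol.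

One level remains. It puts the climb at a 24.0 kcal/mol barrier in electronic energy above the separated molecules at ωB97X-D/6-311+G(d,p)//B3LYP-D3(BJ)/def2-SVP in the gas phase, and in electronic energy in the gas phase, the change from B3LYP-D3(BJ)/def2-SVP to ωB97X-D/6-311+G(d,p)//B3LYP-D3(BJ)/def2-SVP raises the barrier, counted from the separated molecules, by 4.0 kcal/mol. For the product it has a reaction energy in electronic energy between the separate, relaxed molecules of the two sides at ωB97X-D/6-311+G(d,p)//B3LYP-D3(BJ)/def2-SVP in the gas phase that comes to -13.5 kcal/mol.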